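Look at the reactant `[H]/[N:8]=[CH:1]/OC[C:9](O)([OH:7])[C:3](=O)O` and see what sits where. C9 carries two hydroxyl groups, one of them O7 with its hydrogen H7, and it also carries the carboxyl carbon C3. A methylene group and an ether oxygen tie C9 to C1, and C1 is doubly bonded to N8, which bears one hydrogen. Now look at the product `O=[C:3](O)[CH:1](OC[C:9](O)=[O:7])[NH2:8]`. The carboxyl group has moved. C3-C9 breaks and C1-C3 forms. The hydrogen has moved too: O7-H7 breaks and N8-H7 forms. C9-O7 rises to a double bond, and C1-N8 drops to a single bond. Which atoms take part in all this? C1, C3, C9, O7, H7 and N8, and at the transition state they form a ring of six atoms.

What would you say from the structures alone? A forecaster who saw no numbers tried it. The forecaster reasoned that stretching the hydroxyl bond to H7 loads the bond between C9 and the carboxyl carbon toward cleavage, so it expected O7-H7 to change before C3-C9. The carbon migration should then fill the rest of the path. The forecaster judged that the single saddle point would be central. It thought that proton motion and carbon migration would be separated, so the profile should show two stages. The forecaster argued that cutting a carbon-carbon bond in a neutral molecule with no outside base would be costly, and it guessed the barrier on those grounds.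

Now walk the path with me. Two conventions come along: the level is B3LYP-D3(BJ)/def2-SVP in the gas phase and the energies are given in electronic energy, unless something else is named; a barrier is counted from the minimum at the reactant end of the path. Also, by bond order is meant the Wiberg bond order in the IAO basis.

Where is the hydrogen while the energy is still on the way up? Watch H7 between O7 and N8, and keep an eye on the two carbon-carbon distances: 25% into the stretch of the path in which the bonds change, the electronic energy at B3LYP-D3(BJ)/def2-SVP in the gas phase stands at 40.3 kcal/mol above the minimum at the reactant end of the path; C1-C3 is 2.45 Å long (bond order 0.07), N8-H7 is 1.24 Å long (0.49), C3-C9 is 1.88 Å long (0.63), O7-H7 is 1.28 Å long (0.39).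

Where does the top of the path lie? In the calculation, the transition state lies at 40% of the stretch of the path in which the bonds change. The climb to that point comes out as a barrier of 46.7 kcal/mol in electronic energy above the minimum at the reactant end of the path at B3LYP-D3(BJ)/def2-SVP in the gas phase. A single-point energy on the same geometry gives a barrier of 52.2 kcal/mol in electronic energy above the minimum at the reactant end of the path at ωB97M-V/def2-TZVP//B3LYP-D3(BJ)/def2-SVP in the gas phase.

Step past the top and look at the carboxyl carbon, which now stands between its old partner C9 and its new partner C1: 49% into the stretch of the path in which the bonds change, the electronic energy at B3LYP-D3(BJ)/def2-SVP in the gas phase stands at 44.8 kcal/mol above the minimum at the reactant end of the path; C1-C3 is 2.20 Å long (bond order 0.34), N8-H7 is 1.05 Å long (0.76), C3-C9 is 2.13 Å long (0.28), O7-H7 is 1.63 Å long (0.13).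

Do the bonds change one after the other? For the new N-H bond and the new carbon-carbon bond the computed path is clear: along the path C1-C3 lags behind N8-H7.

That leaves the forecast to be checked against what you have seen. On the height of the climb, the blind forecast of 38.0 kcal/mol for the barrier in electronic energy above the minimum at the reactant end of the path at B3LYP-D3(BJ)/def2-SVP in the gas phase came out 8.7 kcal/mol too low. The blind forecast that the transition state would be central holds: judged by how far the bond changes have come, the transition state is central. As for the profile, the forecast that the path would run in two stages does not hold: the path has a single stage. And concerning the sequence of the two breaking bonds, the forecast that O7-H7 would change before C3-C9 along the path has the numbers leaning its way: the bond orders put O7-H7 ahead, though it does not lead by enough on every measure for a firm call.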